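Student: How high is the barrier when these two molecules close their ring, and what does the transition state look like?

On seeing the structures, the forecaster thought of one partner as a reactive dipole and of the other as an alkene that two cyano groups make very electron-poor. Before following that thought, let us fix the names: partner A is `C[N-:5][N+:6]#[C:4]c1ccc(F)cc1`, which bears C4, N5 and N6, and partner B is `[CH2:8]=[C:1](C#N)C#N`, which bears C1 and C8. As drawn, N5 carries a methyl group and the formal negative charge, and C4 carries the fluorophenyl ring. In the other molecule both cyano groups stand on C1, and C8 is a plain methylene end. The product, `C[N:5]1[CH2:8][C:1](C#N)(C#N)[C:4](c2ccc(F)cc2)=[N:6]1`, is a five-membered ring. To make it, the N5-C8 bond forms and the C4-C1 bond forms.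

The forecaster reasoned that the two cyano groups would pull the empty orbital of the alkene toward the methylene end. It expected the nitrogen terminus to reach for that carbon while the growing negative charge would rest on the carbon between the cyano groups. The contact of nitrogen with the methylene end should therefore be short at the transition state, in the forecaster's view. The forecaster expected the other contact to be still long there, since it would join two substituted carbons. On the barrier, the forecaster argued that so reactive a pair should need only a low climb from the complex. It thought that this orientation would suit the orbital coefficients less well than the alternative, so that the climb should not vanish altogether. The transition state was expected to be early, with the greater part of the ring closure still to come.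

Now to the calculation, geometry first. The optimised saddle point has a single imaginary frequency of 167i cm-1. The carbon-carbon contact appears there as a C4-C1 distance of 2.72 Å at the transition state. The forecast of 2.55 Å for C4-C1 came out 0.17 Å too short. For the nitrogen-carbon contact the same structure shows an N5-C8 distance of 2.11 Å. On this second length, the forecast of 2.05 Å for N5-C8 came out 0.06 Å too short, which counts as a hit. For scale, the ring once closed has a C4-C1 distance of 1.56 Å at the product end of the path and an N5-C8 distance of 1.46 Å.

How far have the bonds come by then? A word on the measure: bond orders are Wiberg bond orders in the IAO basis and charges are IAO charges, at B3LYP-D3(BJ)/def2-SVP. By that measure, N5-C8 has covered 25% of the way to its product bond order at the transition state, and C4-C1 has covered 6% of the way to its product bond order. Over both, the two forming bonds have made 15% of their change in bond order on average. Where the saddle point lies on the path is then quickly said: the blind forecast that the transition state would be early holds: the transition state is early.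

What remains is your question about the height. One convention must be stated for that: unless something else is named, an energy here is an electronic energy at ωB97M-V/def2-TZVP on geometries from B3LYP-D3(BJ)/def2-SVP in the gas phase, and a barrier is counted from the complex of the two partners. The ring closure itself comes with a -57.7 kcal/mol reaction energy in electronic energy between the minima at the two ends of the path at ωB97M-V/def2-TZVP//B3LYP-D3(BJ)/def2-SVP in the gas phase. You may ask whether the height depends on the method chosen. Several were tried on the same structures: the barrier in electronic energy above the complex of the two partners in the gas phase, always with the saddle point and the minima on both sides as optimised at B3LYP-D3(BJ)/def2-SVP, comes to 0.7 kcal/mol at B3LYP-D3(BJ)/def2-SVP, 1.3 kcal/mol at B3LYP/6-31G(d), 0.3 kcal/mol at B3LYP-D3(BJ)/6-31G(d), 1.0 kcal/mol at M06-2X/6-311+G(d,p) and 0.9 kcal/mol at ωB97M-V/def2-TZVP. The answer to your question about the height is a 0.9 kcal/mol barrier in electronic energy above the complex of the two partners at ωB97M-V/def2-TZVP//B3LYP-D3(BJ)/def2-SVP in the gas phase. The blind forecast of 8.0 kcal/mol for the barrier in electronic energy above the complex of the two partners at ωB97M-V/def2-TZVP//B3LYP-D3(BJ)/def2-SVP in the gas phase came out 7.1 kcal/mol too high.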